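`C[Si](C)(C)C[N:3]=[N+:4]=[N-:9].C[C:2]#[C:7]Br>>C[Si](C)(C)C[n:3]1[n:4][n:9][c:2](C)[c:7]1Br`

`CC(C)(C)[N:3]=[N+:4]=[N-:9].C[C:2]#[C:7]Br>>CC(C)(C)[n:3]1[n:4][n:9][c:2](C)[c:7]1Br`

Read from left to right, both reactions drawn here are of one class: each is a 1,3-dipolar cycloaddition of an azide to an alkyne. The (trimethylsilyl)methyl member and the tert-butyl member share one alkyne, a propyne whose triple bond C7-C2 carries a bromine atom on C7 and a methyl group on C2. Each member also has an azide chain of three nitrogen atoms, N3, N4 and N9: N3 bears the substituent, N4 is the central atom with the formal positive charge, and N9 is the terminal atom with the formal negative charge. In both reactions two bonds form, N3-C7 and N9-C2, and no bond breaks as drawn. The azide's N3-N4 and N4-N9 and the alkyne's C7-C2 end as bonds of a new ring. The one change between the members is the group on N3, an atom that takes on a new bond. In the (trimethylsilyl)methyl member a methylene carbon stands on N3, and this carbon carries a silicon atom with three methyl groups. In the tert-butyl member a carbon with three methyl groups stands on N3. Each product is a triazole, a ring of five atoms in the sequence N3, N4, N9, C2, C7, with bromine on C7, methyl on C2 and the varied group on N3.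

Gaps of 1.0 kcal/mol or less are left uncalled; both kinds of energy rest on the geometries computed at B3LYP-D3(BJ)/def2-SVP, and the harmonic frequencies are computed there too; the zero of both barriers is the separated molecules; all barriers here come from one level, B3LYP-D3(BJ)/def2-SVP, in the gas phase; the free energies are for 298.15 K, each molecule taken as an ideal gas at 1 atm; at the saddle point the two molecules move as one: of two molecules' translation and rotation only one molecule's is left, and the free energy counts that loss where the electronic energy does not. The (trimethylsilyl)methyl member comes to a barrier of 13.5 kcal/mol in electronic energy, the tert-butyl member to one of 16.3 kcal/mol, a gap of 2.8 kcal/mol with the (trimethylsilyl)methyl member as the lower. In free energy the calculation gives 25.8 kcal/mol for the (trimethylsilyl)methyl member and 28.5 kcal/mol for the tert-butyl member, a gap of 2.7 kcal/mol with the (trimethylsilyl)methyl member as the lower. The (trimethylsilyl)methyl member's barrier moves by +12.3 kcal/mol from electronic energy to free energy, the tert-butyl member's by +12.2 kcal/mol; the tert-butyl member's barrier less the (trimethylsilyl)methyl member's makes a gap of +2.8 kcal/mol before the change and of +2.7 kcal/mol after, a move of 0.1 kcal/mol. Among 420 counted pairs that 327 reactions of the class form, a gap moves by 0.5 kcal/mol in the median where a barrier moves by 12.5 kcal/mol (sizes alone), and by 1.0 kcal/mol or less in eight pairs of ten; counted over the 226 pairs whose gap is called in electronic energy: the same order in free energy in 165, the other order in 3, too close to call in 58; the count takes in this pair too. Where a further pair of the class comes in, the estimate of the gap in free energy is the gap in electronic energy, to within 1.0 kcal/mol in eight cases of ten; against a gap's 0.5 kcal/mol, a barrier's own median move is 12.5 kcal/mol: twice as much or more; these numbers leave aside how near the harmonic treatment comes to the truth. This pair's own move of the gap, 0.1 kcal/mol, lies within the 1.0 kcal/mol that covers eight cases of ten; the order of the two holds, with the (trimethylsilyl)methyl member the lower in electronic energy as in free energy.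

How often such an estimate holds was counted on some computed cases of the class; for further cases it may hold less often.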